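`CC(=O)OC[C@:5]1(C(F)(F)F)[CH2:2][C:9](=O)[O:3]1>>CC(=O)OC[C:5](C(F)(F)F)=[O:3].O=[C:9]=[CH2:2]`

`O=[C:9]1[CH2:2][C@@:5](C2CCC2)(C(F)(F)F)[O:3]1>>O=[C:9]=[CH2:2].FC(F)(F)[C:5](C1CCC1)=[O:3]`

Taken from left to right as drawn, each of the two reactions is a [2+2] cycloreversion of a beta-lactone to a ketene and a carbonyl compound.

The single change between the two structures is the group on C5: an acetoxymethyl group in the acetoxymethyl member, a cyclobutyl group in the cyclobutyl member. On the left-hand side of each reaction stands one molecule, built around a four-membered ring. That ring consists of C5, C2, C9 and O3, bonded in this sequence. On the right-hand side stand two molecules, a ketene and a carbonyl compound. The ketene holds C2 and C9, and the carbonyl compound holds C5 and O3. In both reactions C2-C5 breaks and O3-C9 breaks, so the ring is gone. C2-C9 rises to a double bond, and C5-O3 rises to a double bond. The changed group sits directly on C5, an atom whose bonds change, on both sides of the reaction. On the left-hand side C5 is a ring carbon; on the right-hand side it is the carbonyl carbon of the carbonyl compound. The acetoxymethyl group is attached through its methylene carbon, the cyclobutyl group through a ring carbon. The ketene carries no part of either group.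

Neither the kind of energy nor the level changes: each number is an electronic reaction energy at B3LYP-D3(BJ)/def2-SVP; right-hand side less left-hand side, taken between the separate, relaxed molecules of the two sides: that is either member's reaction energy; the four numbers rest on the structures optimised in the gas phase; lower means more negative or less positive, and a lower member is named only where the two differ by more than 1.0 kcal/mol.

The acetoxymethyl member's reaction energy in the gas phase amounts to 36.4 kcal/mol, the cyclobutyl member's to 34.6 kcal/mol; the difference comes to 1.8 kcal/mol, and the lower value belongs to the cyclobutyl member.

In a conductor-like polarizable continuum model of acetonitrile, 35.6 kcal/mol is computed as the reaction energy of the acetoxymethyl member, 34.9 kcal/mol as that of the cyclobutyl member; with a difference of 0.7 kcal/mol no lower member is named.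

Run the cyclobutyl member's reaction forwards and the acetoxymethyl member's backwards, on paper: the energy of that exchange is the cyclobutyl member's reaction energy less the acetoxymethyl member's.

From the gas phase to the conductor-like model of acetonitrile, -0.8 kcal/mol is the shift of the acetoxymethyl member's reaction energy and +0.3 kcal/mol that of the cyclobutyl member's: the difference goes from -1.8 kcal/mol to -0.7 kcal/mol, a change of 1.1 kcal/mol.

For 170 counted pairs from 138 reactions of the class, a reaction energy shifts by 0.4 kcal/mol in the median, a difference by 0.5 kcal/mol (sizes only); eight in ten differences change by 1.0 kcal/mol at most; a lower member can be named in the gas phase in 136 pairs: in the conductor-like model of acetonitrile the same member is lower in 129, the other in none, and the call is too close in 7; this pair was itself counted for the class.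

Looking ahead to the next pair of this class, the difference in the gas phase serves as the estimate in the conductor-like model of acetonitrile, to within 1.0 kcal/mol eight times out of ten; in 129 of the 136 ranked pairs the lower member stays the same; for a single reaction energy the median shift, 0.4 kcal/mol, is not above the 0.5 kcal/mol by which a difference changes; what is measured is the change of medium, not the error of the continuum model.

The rule, applied to this pair, misses by 1.1 kcal/mol, outside the 1.0 kcal/mol allowed; in the gas phase the lower reaction energy belongs to the cyclobutyl member; in the conductor-like model of acetonitrile the call is too close.

How often such an estimate holds was counted on some computed cases of the class; for further cases it may hold less often.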